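`CC[C@@:2]1(CC#N)[CH2:8][C:1](=O)[O:7]1`

C8-C1 and C2-O7 are the two bonds at stake in `CC[C@@:2]1(CC#N)[CH2:8][C:1](=O)[O:7]1>>CC[C:2](CC#N)=[CH2:8].O=[C:1]=[O:7]`. As drawn, from left to right, this step is a loss of carbon dioxide from a beta-lactone ([2+2] cycloreversion to an alkene). The reactant, `CC[C@@:2]1(CC#N)[CH2:8][C:1](=O)[O:7]1`, is a single molecule built on a four-membered lactone ring. In that ring C1 is the carbonyl carbon, O7 the ring oxygen, C8 a methylene carbon and C2 a quaternary stereocentre. C2 carries an ethyl group and a cyanomethyl group, whose methylene carbon stands between C2 and the cyano group. The two bonds that break lie opposite each other in the ring and share no atom: C8-C1 joins the methylene carbon to the carbonyl carbon, and C2-O7 joins the quaternary carbon to the ring oxygen. C8-C2 rises to a double bond, and O7-C1 rises to a double bond. Each of these atom pairs is already bonded in the lactone, so no connection appears between atoms that were unbonded in the reactant. One product, `[CH2:8]=[C:2](CC)CC#N`, is an alkene with a methylene end at C8, and C2, a stereocentre in the reactant, is none in this alkene. The other product, `O=[C:1]=[O:7]`, is carbon dioxide, in which C1 holds O7 and the former carbonyl oxygen by double bonds. Each reaction energy is the difference between the separate, relaxed molecules of the two sides: what the product side has, less what the reactant side has; the geometries, the harmonic frequencies and the energies all come from one level, B3LYP-D3(BJ)/def2-SVP in the gas phase; in this class one molecule becomes two; each species counts as an ideal gas at 1 atm, 298.15 K. A correction of -13.7 kcal/mol leads from this step's reaction energy of -6.5 kcal/mol in electronic energy to -20.2 kcal/mol in free energy. By itself the entropy term is -12.0 kcal/mol: each of the two products has translation and rotation of its own, where the one reactant had a single share; the remaining -1.7 kcal/mol of the correction comes from zero-point energy and thermal enthalpy. Over all 8,144 computed steps in which one molecule becomes two, whatever their class, none larger than 24 non-hydrogen atoms, the middle one of the corrections is -15.1 kcal/mol; four in five stay between -17.1 kcal/mol and -13.3 kcal/mol; where no class is known, take 15.1 kcal/mol off the electronic reaction energy and keep a margin of 2.0 kcal/mol. That margin comes from the steps counted, most of which lose a small molecule, and does not hold for every class: many steps that split a molecule take off about 18 kcal/mol. Set apart as this class, 172 counted steps show a median correction of -13.4 kcal/mol, with -14.3 kcal/mol to -13.1 kcal/mol for four in five; the step told here stands inside that range. For a further step of the class: take 13.4 kcal/mol off its electronic reaction energy to obtain the one in free energy; margin 0.9 kcal/mol, that range's farthest reach from its median; both margins are on the correction between the two kinds of energy, neither on the level's own error. This step by the coarser rule: -21.6 kcal/mol, against -20.2 kcal/mol from the calculation, a gap of 1.4 kcal/mol, inside that rule's margin of 2.0 kcal/mol. With the class known, -6.5 kcal/mol less 13.4 kcal/mol comes to -19.9 kcal/mol, which leaves 0.3 kcal/mol to the computed -20.2 kcal/mol, inside the class's margin of 0.9 kcal/mol; the nearer estimate is the class's.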